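On seeing `c1cc(ccc1Nc1n[c:5](cc([C@@H](c2c(cccc2F)F)C)n1)[Cl:1])C#N.c1cccc[c:7]1[O-:4]>>C(#N)c1ccc(cc1)Nc1nc(c[c:5]([O:4][c:7]2ccccc2)n1)[C@@H](c1c(F)cccc1F)C.[Cl-:1]`, the forecaster thought C5 strongly activated, with both ring nitrogens able to carry the negative charge. The step is an attack of an anion at a halogen-bearing aromatic carbon. As drawn, C5-O4 forms and C5-Cl1 breaks. What could work against that activation? The forecaster reasoned that the amino group on the carbon between the ring nitrogens would donate electron density. It thought the alkyl substituent would donate slightly too, and it judged the ring only moderately activated. The forecaster expected little help from the distant cyano group.

What would the partners have to give up before reaction? The forecaster assumed that the acidic bridging amino hydrogen would bind the phenoxide strongly. It reasoned that the oxygen could reach C5 only by giving up much of that contact, and it argued that this would add to the barrier. The forecaster concluded with a single figure for that barrier.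

What of the two bonds at the saddle point? The forecaster reasoned that phenoxide was a delocalised and weak anion, and it concluded that the new carbon-oxygen bond would have to be substantially formed there. The forecaster expected chloride loss to come closely after the addition, and it pictured the carbon-chlorine bond as moderately stretched.

A sceptic now asks what these expectations can be tested against.

A neural network potential named OrbMol v2 yielded both energies and geometries. The measure is gas-phase electronic energy, from the complex of both partners.

How high does the barrier lie? The calculation gives a 6.7 kcal/mol barrier. The blind guess of 18.0 kcal/mol for the barrier ended up 11.3 kcal/mol too high. The start is one located arrangement of the partners, in one conformer, which need not be the lowest.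

And what is the energy balance of the step? It comes out as a reaction energy of -24.1 kcal/mol, from start to end of the path, where the products stay together as one complex.

Next comes the structure of the saddle point, and a definition has to be in place before it. Wiberg bond orders and charges were computed with GFN2-xTB. Has charge passed between the two partners in that structure? The phenoxide has given up electron density at the saddle point, and the substrate has taken up electron density at the saddle point.

How close does O4 stand to C5? The product structure has a C5-O4 separation of 1.35 Å at the path's product end. The saddle point shows C5-O4 of length 1.87 Å at the saddle. The guess of 1.85 Å for C5-O4 lay 0.02 Å too short.

What do the bonds around O4 look like in that same structure? The saddle point carries a C5-O4 bond order of 0.41 and a C7-O4 bond order of 1.21.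

That leaves the bond to chlorine, and the sceptic puts the same questions to it. The computed saddle point shows a C5-Cl1 bond order of 0.91. What distance does this bond start from? The reactant side has C5-Cl1 of length 1.73 Å at the path's start. The saddle point itself has C5-Cl1 of length 1.77 Å at the saddle point. The guess of 2.12 Å for C5-Cl1 turned out 0.35 Å too long. The potential imitates ωB97M-V with def2-TZVPD. To agree with DFT on steps of this kind, the energy of the saddle point was lowered by three tenths of a kcal/mol.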